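Let me start with what the forecaster had. It saw the structures and the bonds that change. It also knew the level and the medium. It saw no number from the calculation, and neither energies nor distances were open to it.

Here is the step as drawn: `COB(OC)[C@@H]1[C@@H](C)[C@@H:4]2[N:7]=[N:1][C@H:8]1[CH:6]=[N:9]2>>COB(OC)[C@@H]1[C@@H](C)[CH:4]=[N:9][CH:6]=[CH:8]1.[N:1]#[N:7]`.

As drawn, from left to right, this step is a retro-Diels-Alder loss of dinitrogen from the bicyclic adduct of an azine and an alkene.

I read the left side. C4 and C8 are the two bridgeheads. N7 sits on C4 and N1 sits on C8, and that pair forms the nitrogen bridge. A second link runs from C4 through N9 to C6 and on to C8, with a double bond between N9 and C6. The third link is two saturated carbons. The one joined to C4 bears the methyl group, and the one joined to C8 bears the dimethoxyboryl group. Any two of the three links close a six-membered ring.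

Two bonds break: C8-N1 and N7-C4. N1 and N7 leave as dinitrogen. In the ring left behind, C8-C6 rises to a double bond, C4-N9 rises to a double bond, and N9-C6 drops to a single bond.

Now the forecaster's thinking. The forecaster reasoned that the bridge would reach a triple bond and that the product ring would be conjugated. The forecaster concluded that the step should release a great deal of energy. With that driving force, the saddle point should come early. The breaking bonds should stretch past normal single-bond lengths and should stay short of full separation. The forecaster reasoned that N9 would ease electron deficiency at C4 better than C6 would at C8. From that, N7-C4 should be slightly the longer distance at the saddle point. The forecaster thought that nitrogen loss of this type would be facile near or somewhat above room temperature. It inferred its barrier from that temperature range.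

On to the calculation. The saddle point comes with a single imaginary frequency of 515i cm-1. The path has a single stage.

I take the bonds one at a time. I begin at the reactant with C8-N1 measuring 1.51 Å at the reactant end of the path. Then I go to the saddle point, which has C8-N1 measuring 1.88 Å at the transition state. The forecast of 2.02 Å for C8-N1 is 0.14 Å longer than the calculated value and counts as a hit.

The other bond now. The reactant has N7-C4 measuring 1.50 Å at the reactant end of the path. The saddle point has N7-C4 measuring 1.79 Å at the transition state. The forecast of 2.10 Å for N7-C4 is 0.31 Å longer than the calculated value. N7-C4 at the transition state, 1.79 Å, is shorter than C8-N1, 1.88 Å. The forecast that N7-C4 would be the longer of the two does not hold.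

I turn to the height of the climb. Barriers are counted from the reactant at its lowest located minimum; unless something else is named they are given in electronic energy, in the gas phase, at M06-2X/def2-TZVP//B3LYP-D3(BJ)/def2-SVP. With the saddle point and the minima on both sides kept as optimised at B3LYP-D3(BJ)/def2-SVP, the barrier in electronic energy above the reactant at its lowest located minimum in the gas phase comes to 8.4 kcal/mol at B3LYP-D3(BJ)/def2-SVP, 10.5 kcal/mol at M06-2X/6-311+G(d,p), 12.2 kcal/mol at PBE0-D3(BJ)/def2-SVP, 12.1 kcal/mol at ωB97X-D/def2-TZVP and 10.3 kcal/mol at M06-2X/def2-TZVP. The blind forecast of 22.0 kcal/mol for the barrier in electronic energy above the reactant at its lowest located minimum at M06-2X/def2-TZVP//B3LYP-D3(BJ)/def2-SVP in the gas phase lies 11.7 kcal/mol over the calculated value.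

I want the whole step as well, from one end to the other. Here I get a reaction energy in electronic energy between the separate, relaxed molecules of the two sides at M06-2X/def2-TZVP//B3LYP-D3(BJ)/def2-SVP in the gas phase that comes to -36.0 kcal/mol.

Back to the saddle point, and to its bonding. Charges are IAO charges and bond orders are Wiberg bond orders in the IAO basis, at B3LYP-D3(BJ)/def2-SVP. The bond order of C8-N1 at the transition state, 0.54, and that of N7-C4, 0.59, are about the same. The nitrogen pair carries N1-N7 with a bond order of 2.34 at the transition state. Around the ring I read C8-C6 with a bond order of 1.27, C4-N9 with a bond order of 1.27 and N9-C6 with a bond order of 1.57.

How far have the breaking bonds come? C8-N1 stands at 42% of its change in bond order, and N7-C4 stands at 37% of its change in bond order. Taken as a pair, the two breaking bonds have made 40% of their change in bond order on average. I check the motion too: C8-N1 makes up 57% of the stretching of the two breaking bonds in the imaginary mode, and N7-C4 makes up 43% of the stretching of the two breaking bonds in the imaginary mode.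

That leaves the look of the saddle point. The blind forecast that the transition state would be early holds: the saddle point is early.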